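The acetoxymethyl member is `CC(=O)OC[CH2:2][S:6][S@:4](C(C)(C)C)=[O:3]>>CC(=O)OC[CH:2]=[S:6].CC(C)(C)[S:4][OH:3]`, and the propyl member is `CCC[CH2:2][S:6][S@:4](C(C)(C)C)=[O:3]>>CCC[CH:2]=[S:6].CC(C)(C)[S:4][OH:3]`. As drawn, from left to right, either reaction is a syn elimination of a thiosulfinate over five centres, giving a thiocarbonyl compound and a sulfenic acid.

What stays the same in both reactions is the thiosulfinate end of each reactant and the set of atoms that react. S4 carries a tert-butyl group and the oxygen O3, and it is bonded to S6; S6 is bonded to the carbon C2, which bears the hydrogen H2. H2-O3 forms, H2-C2 breaks and S6-S4 breaks. In the same step C2-S6 rises to a double bond and S4-O3 drops to a single bond. The one group that differs stands on C2 itself, a reacting atom: it is an acetoxymethyl group in the acetoxymethyl member and a propyl group in the propyl member. In the acetoxymethyl group a methylene carbon links C2 to the oxygen of an acetate ester, and no bond of the ester changes; no bond of the propyl chain changes either. Each reaction gives two products. One is a thioaldehyde in which C2 is doubly bonded to S6 and keeps the group of its member. The other is the same in both, the sulfenic acid in which S4 holds the tert-butyl group and is bonded to O3, and O3 holds the former H2.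

Which barrier is the lower is said only for gaps over 1.0 kcal/mol; one set of geometries, from B3LYP-D3(BJ)/def2-SVP, serves both levels; all barriers here are electronic energies in the gas phase; the two barriers have one kind of zero: the reactant at its lowest located minimum. The acetoxymethyl member comes to a barrier of 17.2 kcal/mol at B3LYP/def2-SVP, the propyl member to one of 16.6 kcal/mol, a gap of 0.6 kcal/mol: too close to call. The acetoxymethyl member's barrier stands at 18.9 kcal/mol and the propyl member's at 17.2 kcal/mol at B3LYP-D3(BJ)/def2-SVP, a gap of 1.7 kcal/mol with the propyl member as the lower. The change from B3LYP/def2-SVP to B3LYP-D3(BJ)/def2-SVP moves the acetoxymethyl member's barrier by +1.7 kcal/mol and the propyl member's by +0.6 kcal/mol; taken as the propyl member's barrier less the acetoxymethyl member's, the gap is -0.6 kcal/mol at B3LYP/def2-SVP and -1.7 kcal/mol at B3LYP-D3(BJ)/def2-SVP, a move of 1.1 kcal/mol. With 64 pairs of 51 reactions of this class counted, the same change of level moves a barrier by 0.9 kcal/mol in the median and a pair's gap by 0.6 kcal/mol, sizes without sign; eight of ten gaps move by 1.0 kcal/mol or less; the order that is called at B3LYP/def2-SVP, in 27 pairs, stands at B3LYP-D3(BJ)/def2-SVP in 23, is turned round in none and is too close to call in 4; this pair is one of those counted. If a further pair of this class is in question, the gap at B3LYP-D3(BJ)/def2-SVP is usually found within 1.0 kcal/mol of the gap at B3LYP/def2-SVP; the barriers themselves move somewhat further: 0.9 kcal/mol in the median against 0.6 kcal/mol, less than twice as far; these numbers leave aside how near either level comes to the truth. Worked on this pair: a move of 1.1 kcal/mol, beyond the 1.0 kcal/mol that eight of ten keep; at B3LYP/def2-SVP the two are too close to call; at B3LYP-D3(BJ)/def2-SVP the propyl member has the lower barrier.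

How often such an estimate holds was counted on some computed cases of the class; for further cases it may hold less often.

A basis as small as def2-SVP describes oxidised sulfur poorly. With the geometries unchanged, a better level, ωB97M-V/def2-TZVP, gives barriers of 27.8 kcal/mol for the propyl member and 27.5 kcal/mol for the acetoxymethyl member. By those values the two barriers are too close to rank.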